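Bonds to name in `C[c:7]1[n:6][n:5](-c2cccc(C3OCCO3)c2)[c:3](=O)[o:4]1>>C[C:7]#[N+:6][N-:5]c1cccc(C2OCCO2)c1.O=[C:3]=[O:4]`: C7-O4 and N5-C3 are the two that break. As drawn, from left to right, this step is a loss of carbon dioxide from a 1,3,4-oxadiazol-2(3H)-one to a nitrile imine.

The left side is one molecule, built on a five-membered ring that runs C7, N6, N5, C3, O4 and back to C7. C7 carries a methyl group. N5 carries an aryl group: a benzene ring with a dioxolane ring at the meta position, attached through the dioxolane's acetal carbon, the carbon between its two oxygens. C3 carries an exocyclic carbonyl oxygen.

The right side is two molecules. Breaking C7-O4 and N5-C3 cuts the five-membered ring at two places and leaves two fragments. One fragment is C3 with O4 and the carbonyl oxygen, which is carbon dioxide. C3-O4 rises to a double bond, and C3 ends up with a double bond to each oxygen. The other fragment is an open chain that runs from the methyl group through C7, N6 and N5 to the aryl group. C7-N6 is a triple bond in this chain. N6 bears a formal positive charge and N5 a formal negative charge, and the molecule carries no net charge. No pair of atoms unbonded on the left is bonded on the right, and one molecule becomes two.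

By reaction energy is meant the difference between the separate, relaxed molecules of the two sides; electronic energies in the gas phase are used throughout; the geometries come from B3LYP-D3(BJ)/def2-SVP and stay the same at both levels. From B3LYP-D3(BJ)/def2-SVP to ωB97M-V/def2-TZVP this step's reaction energy goes from 44.4 kcal/mol to 48.8 kcal/mol: the reaction energy shifts by +4.4 kcal/mol. Among the 111 steps counted for this class, the median shift is +4.0 kcal/mol and eight of ten fall between +3.3 kcal/mol and +4.9 kcal/mol; this step, one of those counted, lies inside that span. Given a further step of the class, add 4.0 kcal/mol to its reaction energy at B3LYP-D3(BJ)/def2-SVP to estimate the one at ωB97M-V/def2-TZVP, usually to within 0.9 kcal/mol (how far that span reaches from its median); what the margin covers is the shift's spread among the counted steps, not the error of either level. For this step the rule yields 44.4 kcal/mol plus 4.0 kcal/mol, that is 48.4 kcal/mol, against 48.8 kcal/mol at ωB97M-V/def2-TZVP, a gap of 0.4 kcal/mol, inside the margin.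

How often such an estimate holds was counted on some computed cases of the class; for further cases it may hold less often.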